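`C[Se@:9](=[O:1])[C:4](C)(CCC(F)(F)F)[CH3:8]`

In the reactant the selenium atom Se9 bears a methyl group, the oxygen O1 and the carbon C4, and C4 in turn bears two methyl groups and a chain of two methylene groups ending in a trifluoromethyl group: `C[Se@:9](=[O:1])[C:4](C)(CCC(F)(F)F)[CH3:8]>>C[Se:9][OH:1].C[C:4](CCC(F)(F)F)=[CH2:8]`. As drawn, from left to right, this step is a selenoxide syn elimination. C8 is one of the two methyl carbons on C4, and H8 is one of its hydrogens. O1 is drawn with a double bond to selenium and has no hydrogen in the reactant. H8 passes from C8 to O1: H8-C8 breaks and H8-O1 forms. C4-Se9 breaks in the same step, and C8-C4 rises to a double bond. One molecule gives two. The first product is Se9 with its methyl group and O1, which is now singly bonded to selenium and bears the former H8. The second is an alkene with a methylene end at C8, and C4 bears the other methyl group and the fluorinated chain. Barriers are heights above the reactant at its lowest located minimum; the level is B3LYP-D3(BJ)/def2-SVP throughout, and the kind of energy is electronic; the structures are the gas-phase ones throughout, and a solvent model is laid on them in single-point calculations. For this step the calculation gives a barrier of 19.8 kcal/mol in a conductor-like polarizable continuum model of acetonitrile and of 19.5 kcal/mol in the SMD (solvation model based on density) continuum model of acetonitrile, a shift of -0.3 kcal/mol with the change of model. In the class as counted, 148 steps, the barrier shifts by a median of -0.4 kcal/mol, in eight of ten steps by -0.7 kcal/mol to -0.1 kcal/mol; this step is not one of the counted; it lies within that span. Where a further step of this class comes in, the estimate of the barrier in the SMD model of acetonitrile is the value in the conductor-like model of acetonitrile less 0.4 kcal/mol; the margin that goes with the estimate is 0.3 kcal/mol, the span's greatest distance from the median; the margin is as wide as the shift scatters in the class and says nothing of a model's accuracy; at 0.3 kcal/mol the margin is over half of the median's 0.4 kcal/mol: the rule says which way the barrier shifts rather than how far. On the present step 19.8 kcal/mol less 0.4 kcal/mol comes out at 19.4 kcal/mol; in the SMD model of acetonitrile the calculation finds 19.5 kcal/mol, and that leaves 0.1 kcal/mol, inside the margin; without the 0.4 kcal/mol of the rule the gap is 0.3 kcal/mol. On the same geometries the more reliable ωB97M-V/def2-TZVP puts this step's gas-phase barrier 7.6 kcal/mol higher than B3LYP-D3(BJ)/def2-SVP does.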